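Look at `[H]/N=C/[CH:8]=[CH:6]/[O:2][C:7]#N` and at `[H]/N=C/[CH:8]([C:7]#N)[CH:6]=[O:2]` side by side. The forecaster thought at once of a cyano group that would have to travel within the molecule, since no outside partner is on hand to carry it. What must happen can be read from the drawings. The cyano carbon C7 is bonded to O2 on the left and to C8 on the right. O2-C7 breaks and C8-C7 forms. In the same step C6-O2 rises to a double bond and C6-C8 drops to a single bond. The reacting atoms O2, C6, C8 and C7 close a ring of four atoms at the transition state.

How did the reasoning go on from there? The forecaster pictured C7 letting go of O2 while it would reach for C8. It reasoned that the imine group next to C8 would help the migration along, so the cost should stay below that of an unassisted shift of this kind. It also expected the barrier to lie above ordinary pericyclic values. On the geometry, the forecaster argued that the new bond should still be long at the top of the path, and that the old bond should already be considerably stretched. And the look of the transition state? The forecaster reasoned that the energy released would pull the transition state toward the reactant side. It thought that a four-centre shift would look fairly even in bond progress, so its guess was a central transition state.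

Now to the calculation, and you begin with the geometry. The migrating carbon starts out with an O2-C7 distance of 1.29 Å at the reactant end of the path, and it ends up with a C8-C7 distance of 1.46 Å at the product end of the path. Where is C7 in between? The optimised saddle point has a C8-C7 distance of 1.88 Å at the transition state. On the new bond: the forecast of 2.05 Å for C8-C7 came out 0.17 Å too long. The old bond is found with an O2-C7 distance of 1.53 Å. The forecast of 1.90 Å for O2-C7 came out 0.37 Å too long.

How far have the bonds come? A word on the measures: the charges are IAO charges and the bond orders are of Wiberg's kind, in the IAO basis, at B3LYP-D3(BJ)/def2-SVP. For the forming bond, C8-C7 stands at 49% of its change in bond order at the transition state, and for the breaking one, O2-C7 stands at 37% of its change in bond order. You can also note that on average the two forming and breaking bonds stand at 43% of their change in bond order. As for the place of the saddle point on the path, the blind forecast that the transition state would be central holds: this is a central transition state.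

What does all this cost? You need the convention for that: energies are given in electronic energy at ωB97M-V/def2-TZVP//B3LYP-D3(BJ)/def2-SVP in the gas phase, unless something else is named, and a barrier is counted from the minimum at the reactant end of the path. The two ends of the path are separated by a reaction energy of -20.3 kcal/mol in electronic energy between the minima at the two ends of the path at ωB97M-V/def2-TZVP//B3LYP-D3(BJ)/def2-SVP in the gas phase. Between them the calculation finds a barrier in electronic energy above the minimum at the reactant end of the path at ωB97M-V/def2-TZVP//B3LYP-D3(BJ)/def2-SVP in the gas phase that comes to 64.2 kcal/mol. For the height of the climb, the blind forecast of 33.0 kcal/mol for the barrier in electronic energy above the minimum at the reactant end of the path at ωB97M-V/def2-TZVP//B3LYP-D3(BJ)/def2-SVP in the gas phase came out 31.2 kcal/mol too low.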